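`CC(C)[N:8]=[N+:7]=[N-:1].C[C:6]1=[CH:2]C1>>CC(C)[N:8]1[N:7]=[N:1][C@@:6]2(C)C[C@@H:2]12`

`Clc1ccccc1[N:8]=[N+:7]=[N-:1].C[C:6]1=[CH:2]C1>>C[C@@:6]12C[C@@H:2]1[N:8](c1ccccc1Cl)[N:7]=[N:1]2`

Each of the two reactions drawn here, read from left to right, is a 1,3-dipolar cycloaddition of an azide to an alkene.

The single change between the two structures is the group on N8: the isopropyl member carries an isopropyl group there, and the 2-chlorophenyl member carries a benzene ring with a chlorine on the carbon ortho to the one bound to N8. In each member, N8 is the substituted end of an azide, a chain of the three nitrogens N8, N7 and N1, with the formal positive charge on N7 and the formal negative charge on N1. The partner is the same molecule in both: a cyclopropene whose ring double bond C2-C6 joins C6, which bears a methyl group, to C2, which bears a hydrogen, and a methylene carbon completes the three-membered ring. Two bonds form, N8-C2 and N1-C6, and none is drawn as broken, so the varied group stands directly on an atom that forms a new bond. N8-N7 drops to a single bond, and C2-C6 drops to a single bond. Each product is a neutral bicycle: a five-membered triazoline ring of N8, N7, N1, C6 and C2, fused along C2-C6 to the three-membered carbon ring.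

The level and the medium stay the same throughout: B3LYP-D3(BJ)/def2-SVP, in the gas phase; a gap is called only where it is larger than 1.0 kcal/mol; both members' barriers are counted from the separated molecules; the geometries come from B3LYP-D3(BJ)/def2-SVP for both kinds of energy, the harmonic frequencies from the same level; for the free energies every molecule counts as an ideal gas at 1 atm and 298.15 K; two freely moving molecules have become one body at the saddle point, which trades translation and rotation for vibration, and the free energy counts this trade where the electronic energy does not.

The isopropyl member's barrier stands at 9.9 kcal/mol and the 2-chlorophenyl member's at 9.0 kcal/mol in electronic energy: 0.9 kcal/mol apart, and so too close to call.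

For the isopropyl member the barrier in free energy is 23.5 kcal/mol, for the 2-chlorophenyl member it is 22.4 kcal/mol, a gap of 1.1 kcal/mol with the 2-chlorophenyl member as the lower.

From electronic energy to free energy the isopropyl member's barrier moves by +13.6 kcal/mol and the 2-chlorophenyl member's by +13.4 kcal/mol; taken as the 2-chlorophenyl member's barrier less the isopropyl member's, the gap is -0.9 kcal/mol in electronic energy and -1.1 kcal/mol in free energy, a move of 0.2 kcal/mol.

Taking the counted pairs of the class together, 490 pairs of 505 reactions, 13.8 kcal/mol is the median size of a barrier's move and 0.5 kcal/mol that of a gap's; eight of ten gaps move by 1.0 kcal/mol or less; among the 278 pairs with a called gap in electronic energy the order is the same in free energy for 222, the other way round for none and too close to call for 56; the count takes in this pair too.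

As for a further pair of this class, the gap in electronic energy stands for the gap in free energy, give or take 1.0 kcal/mol in eight cases of ten; the barriers themselves move at least twice as far: 13.8 kcal/mol in the median against 0.5 kcal/mol; the 1.0 kcal/mol comes from the spread of the gaps' moves and says nothing of the error of the harmonic treatment.

With 0.2 kcal/mol, the move of this pair's gap lies within the allowance of 1.0 kcal/mol; too close to call in electronic energy, the pair's order is called in free energy: the 2-chlorophenyl member has the lower barrier.

How often such an estimate holds was counted on some computed cases of the class; for further cases it may hold less often.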